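`O[C:1](O)=[O:8].C/[N:7]=[CH:9]\O`

Four atoms carry the whole change: C1, O8, N7 and C9, and at the saddle point they form a ring of four. What has to be known about them to begin with? The partners are `O[C:1](O)=[O:8]` and `C/[N:7]=[CH:9]\O`, and the product is `C[N:7]1[O:8][C:1](O)(O)[CH:9]1O`. In the drawn structures C1 and O8 share a double bond in one partner, N7 and C9 share a double bond in the other. Two bonds form: C9-C1 is a new bond, and N7-O8 is a new bond. C9-N7 drops to a single bond, and C1-O8 drops to a single bond. The whole step reads `O[C:1](O)=[O:8].C/[N:7]=[CH:9]\O>>C[N:7]1[O:8][C:1](O)(O)[CH:9]1O`.

How high does the saddle point lie, and how does that number depend on the level that is asked? A convention is needed for any such number: energies are given in electronic energy at B3LYP-D3(BJ)/def2-SVP in the gas phase, unless something else is named, and a barrier is counted from the separated molecules. The geometries of the saddle point and of the minima beside it were optimised at B3LYP-D3(BJ)/def2-SVP; every other level is a single point on these structures.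

What does the geometry's own level say? The optimisation yields a barrier of 87.9 kcal/mol in electronic energy above the separated molecules at B3LYP-D3(BJ)/def2-SVP in the gas phase.

What does the next level make of the same structures? The single points give a barrier of 95.2 kcal/mol in electronic energy above the separated molecules at M06-2X/def2-TZVP//B3LYP-D3(BJ)/def2-SVP in the gas phase. As for the difference, set against B3LYP-D3(BJ)/def2-SVP, M06-2X/def2-TZVP//B3LYP-D3(BJ)/def2-SVP raises the barrier, counted from the separated molecules, by 7.3 kcal/mol, both in electronic energy in the gas phase.

And the third level? Here the answer is a barrier of 91.7 kcal/mol in electronic energy above the separated molecules at ωB97M-V/def2-TZVP//B3LYP-D3(BJ)/def2-SVP in the gas phase. For this one saddle point, set against B3LYP-D3(BJ)/def2-SVP, ωB97M-V/def2-TZVP//B3LYP-D3(BJ)/def2-SVP raises the barrier, counted from the separated molecules, by 3.8 kcal/mol, both in electronic energy in the gas phase.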